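The bonds to make in `O=[C:6]=[CH2:5].CO[C:8](OC)=[CH2:3]>>CO[C:8]1(OC)[C:6](=O)[CH2:5][CH2:3]1` are C5-C3 and C6-C8; no bond breaks outright, while C5-C6 drops to a single bond and C8-C3 drops to a single bond.

As drawn, from left to right, this step is a [2+2] cycloaddition of a ketene with an alkene to a cyclobutanone.

The ketene, `O=[C:6]=[CH2:5]`, is a short chain of three heavy atoms: the methylene carbon C5 is doubly bonded to C6, and C6 is doubly bonded to the oxygen. C5 carries two hydrogens, and C6 carries none. The alkene, `CO[C:8](OC)=[CH2:3]`, has its double bond between C3 and C8. C3 is a methylene end with two hydrogens. C8 carries no hydrogen; its two remaining bonds go to two methoxy groups, each joined through its oxygen. The two ends of this double bond are therefore different as drawn: one bears two oxygens, the other bears hydrogens alone.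

The four carbons in play are C5 and C6 from the ketene, and C3 and C8 from the alkene. The labels fix the pairing: C5, the methylene end of the ketene, bonds to C3, the methylene end of the alkene, and C6, the carbon that holds the oxygen, bonds to C8, the carbon with the two methoxy groups. No hydrogen moves, no atom leaves, and neither molecule carries a formal charge. The carbon-oxygen double bond at C6 is drawn on both sides of the arrow, and the methoxy groups stay on C8.

The product, `CO[C:8]1(OC)[C:6](=O)[CH2:5][CH2:3]1`, holds a four-membered carbon ring closed by the new bonds C5-C3 and C6-C8; C6 is now a ring ketone carbon, C8 bears both methoxy groups beside it, and C5 and C3 are neighbouring ring methylene groups.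

B3LYP-D3(BJ)/def2-SVP, gas phase, for energies, geometries and harmonic frequencies alike; in this class two molecules meet at the saddle point, and both barriers count from the separated molecules. Added here is the change in zero-point energy, the energy that a molecule's vibrations keep even at absolute zero. The barrier goes from 32.7 kcal/mol in electronic energy to 34.9 kcal/mol with zero-point energy: by +2.2 kcal/mol. 86 reactions counted for the class: a median correction of +1.4 kcal/mol, four in five between +0.9 kcal/mol and +1.9 kcal/mol. Adding 1.4 kcal/mol to the electronic barrier of each of these reactions gave the one with zero-point energy to within 0.5 kcal/mol in at least four cases in five: the margin to keep. 32.7 kcal/mol plus 1.4 kcal/mol makes 34.1 kcal/mol; computed: 34.9 kcal/mol; the gap, 0.8 kcal/mol, lies outside the margin.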